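The bonds to be changed can be read from the labelled reaction `CO[C:9]1=[N:1][C@H:6](C2CC2)[CH2:8]1>>CO[C:9](/[N:1]=[CH:6]/C1CC1)=[CH2:8]`. In the four-membered ring of the reactant, built from N1, C6, C8 and C9, the single bond C8-C6 breaks. C8-C9 rises to a double bond, N1-C6 rises to a double bond, and C9-N1 drops to a single bond. The methoxy group on C9 and the cyclopropyl group on C6 remain attached in the drawn product, an open chain in which N1 links C9 to C6 and C8 is a methylene end. As drawn, from left to right, this step is a four-electron ring opening of a 1-azetine.

How high is the saddle point that separates these two structures? What number does each kind of energy assign to that one saddle point, and how far apart do the levels of theory place it? Where does the step end, measured from its start?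

A barrier needs a stated convention before its number can be read. Here, the level is ωB97M-V/def2-TZVP//B3LYP-D3(BJ)/def2-SVP in the gas phase and the energies are given in electronic energy, unless something else is named; a barrier is counted from the reactant at its lowest located minimum. For this step, the calculation finds a barrier of 36.5 kcal/mol in electronic energy above the reactant at its lowest located minimum at ωB97M-V/def2-TZVP//B3LYP-D3(BJ)/def2-SVP in the gas phase.

Zero-point energy enters next, and the step then shows a barrier of 34.5 kcal/mol in electronic energy with zero-point energy above the reactant at its lowest located minimum at ωB97M-V/def2-TZVP//B3LYP-D3(BJ)/def2-SVP in the gas phase. In parallel, going from electronic energy to electronic energy with zero-point energy at B3LYP-D3(BJ)/def2-SVP in the gas phase lowers the barrier, counted from the reactant at its lowest located minimum, by 2.0 kcal/mol. Enthalpy comes next, with a barrier of 34.6 kcal/mol in enthalpy above the reactant at its lowest located minimum at ωB97M-V/def2-TZVP//B3LYP-D3(BJ)/def2-SVP in the gas phase. Alongside stands a second figure: going from electronic energy to enthalpy at B3LYP-D3(BJ)/def2-SVP in the gas phase lowers the barrier, counted from the reactant at its lowest located minimum, by 1.9 kcal/mol. The harmonic free energy at the same saddle point is a barrier of 34.2 kcal/mol in free energy (harmonic, 1 atm) above the reactant at its lowest located minimum at ωB97M-V/def2-TZVP//B3LYP-D3(BJ)/def2-SVP in the gas phase. Similarly, going from electronic energy to free energy (harmonic, 1 atm) at B3LYP-D3(BJ)/def2-SVP in the gas phase lowers the barrier, counted from the reactant at its lowest located minimum, by 2.3 kcal/mol. Treating the low modes after Grimme yields a barrier of 34.3 kcal/mol in free energy (low modes after Grimme, 1 atm) above the reactant at its lowest located minimum at ωB97M-V/def2-TZVP//B3LYP-D3(BJ)/def2-SVP in the gas phase. In parallel once more, going from electronic energy to free energy (low modes after Grimme, 1 atm) at B3LYP-D3(BJ)/def2-SVP in the gas phase lowers the barrier, counted from the reactant at its lowest located minimum, by 2.2 kcal/mol.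

One choice remains within the free energy. A standard state names the reference pressure of a gas or the reference concentration of a dissolved species at which a free energy is quoted. The harmonic treatment on the molar reference comes to a barrier of 34.2 kcal/mol in free energy (harmonic, 1 M) above the reactant at its lowest located minimum at ωB97M-V/def2-TZVP//B3LYP-D3(BJ)/def2-SVP in the gas phase. With the low modes after Grimme, the molar reference comes to a barrier of 34.3 kcal/mol in free energy (low modes after Grimme, 1 M) above the reactant at its lowest located minimum at ωB97M-V/def2-TZVP//B3LYP-D3(BJ)/def2-SVP in the gas phase.

The geometries can also stay fixed while the electronic energy is evaluated with other functionals and basis sets. Side by side, the barrier in electronic energy above the reactant at its lowest located minimum in the gas phase, always with the saddle point and the minima on both sides as optimised at B3LYP-D3(BJ)/def2-SVP, comes to 33.1 kcal/mol at B3LYP-D3(BJ)/def2-SVP, 32.9 kcal/mol at B3LYP/6-31G(d), 36.5 kcal/mol at M06-2X/6-311+G(d,p), 39.0 kcal/mol at ωB97X-D/def2-SVP and 36.5 kcal/mol at ωB97M-V/def2-TZVP. Each of these can be set against the level on which the geometries were optimised. For the first comparison, in electronic energy in the gas phase, the change from B3LYP-D3(BJ)/def2-SVP to B3LYP/6-31G(d)//B3LYP-D3(BJ)/def2-SVP moves the barrier, counted from the reactant at its lowest located minimum, by 0.2 kcal/mol, which counts as about the same. For the second, in electronic energy in the gas phase, the change from B3LYP-D3(BJ)/def2-SVP to M06-2X/6-311+G(d,p)//B3LYP-D3(BJ)/def2-SVP raises the barrier, counted from the reactant at its lowest located minimum, by 3.4 kcal/mol. For the third, in electronic energy in the gas phase, the change from B3LYP-D3(BJ)/def2-SVP to ωB97X-D/def2-SVP//B3LYP-D3(BJ)/def2-SVP raises the barrier, counted from the reactant at its lowest located minimum, by 5.9 kcal/mol.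

There remains the far end of the path, the open chain. The step has a 0.0 kcal/mol reaction energy in electronic energy between the minima at the two ends of the path at B3LYP-D3(BJ)/def2-SVP in the gas phase. The step has a 5.2 kcal/mol reaction energy in electronic energy between the minima at the two ends of the path at ωB97M-V/def2-TZVP//B3LYP-D3(BJ)/def2-SVP in the gas phase.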